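`CC[C:5](=[CH2:3])/[CH:8]=[CH:1]\[CH3:2]`

I start with the bonds. H2-C3 forms and H2-C2 breaks. That is one hydrogen handed from one carbon end to the other.

The starting molecule is `CC[C:5](=[CH2:3])/[CH:8]=[CH:1]\[CH3:2]`. H2 sits on the methyl carbon C2. C2 is joined to C1, C1 to C8, C8 to C5, and C5 carries the methylene carbon C3 and an ethyl group. The chain from C2 to C3 is five carbons.

Now I shift the double bonds along that chain. C5-C3 drops to a single bond. C8-C5 rises to a double bond. C1-C8 drops to a single bond. C2-C1 rises to a double bond. I write down what is left: `CC/[C:5]([CH3:3])=[CH:8]/[CH:1]=[CH2:2]`. C3 is now a methyl group and C2 a methylene end. It is still a diene, with the same atoms in the same chain.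

The saddle point and the minima on both sides were optimised at B3LYP-D3(BJ)/def2-SVP. The two other levels are single points on those geometries.

What is open? How high is the barrier for moving H2? How far does that number differ from one level to another? Which side of the reaction has the greater energy?

I need a convention for the energies here: what follows is electronic energy at B3LYP-D3(BJ)/def2-SVP in the gas phase wherever nothing else is named, with each barrier counted from the reactant at its lowest located minimum.

I take the shifts before the barriers themselves. I keep the same family of level and change to the other basis set: set against B3LYP-D3(BJ)/def2-SVP, B3LYP/6-31G(d)//B3LYP-D3(BJ)/def2-SVP raises the barrier, counted from the reactant at its lowest located minimum, by 1.7 kcal/mol, both in electronic energy in the gas phase (this shift includes the effect of dropping the dispersion correction). Then I go to the remaining level: set against B3LYP-D3(BJ)/def2-SVP, ωB97M-V/def2-TZVP//B3LYP-D3(BJ)/def2-SVP raises the barrier, counted from the reactant at its lowest located minimum, by 3.4 kcal/mol, both in electronic energy in the gas phase.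

Now the barriers, in the same order of levels: on the geometries optimised at B3LYP-D3(BJ)/def2-SVP, the saddle point's and those of the minima on both sides, the barrier in electronic energy above the reactant at its lowest located minimum in the gas phase comes to 32.6 kcal/mol at B3LYP-D3(BJ)/def2-SVP, 34.2 kcal/mol at B3LYP/6-31G(d) and 35.9 kcal/mol at ωB97M-V/def2-TZVP.

The reaction energies get their own look. For the geometry's own level the calculation finds a reaction energy in electronic energy between the separate, relaxed molecules of the two sides at B3LYP-D3(BJ)/def2-SVP in the gas phase that comes to -3.9 kcal/mol. The next level yields a reaction energy in electronic energy between the separate, relaxed molecules of the two sides at B3LYP/6-31G(d)//B3LYP-D3(BJ)/def2-SVP in the gas phase that comes to -4.1 kcal/mol. The remaining level has a reaction energy in electronic energy between the separate, relaxed molecules of the two sides at ωB97M-V/def2-TZVP//B3LYP-D3(BJ)/def2-SVP in the gas phase that comes to -3.8 kcal/mol.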